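Which bonds have to be made and broken in `CC(=O)OC[SiH2:8][N:6](C)[C:9](C)=[O:4]>>CC(=O)OC[SiH2:8][O:4]/[C:9](C)=[N:6]/C`? As drawn, from left to right, this step is a 1,3-shift of a silyl group from nitrogen to oxygen. The new bond is Si8-O4, and Si8-N6 breaks. What is the reactant, then? It is an amide of acetic acid with silicon on its nitrogen: N6 has three single bonds, to a methyl group, to the carbonyl carbon C9 and to Si8, while C9 carries a methyl group and a double bond to O4. What sits on Si8? You find two hydrogens and a methylene group, and that methylene is tied through an oxygen to an acetyl group, which makes the whole substituent an acetoxymethyl group. What is the product? It is a silyl imidate, in which O4 links Si8 and C9 by two single bonds. C9-O4 drops to a single bond and N6-C9 rises to a double bond. N6 has a methyl group as its one other partner, and across that double bond, as drawn, this methyl stands trans to O4. Neither side carries a formal charge, and you can count the atoms to see that the two molecules are isomers. The geometries come from B3LYP-D3(BJ)/def2-SVP and stay the same at both levels; by reaction energy is meant the difference between the reactant and the product, each at its lowest located minimum; all energies are electronic energies in the gas phase. The reaction energy of this step is 3.2 kcal/mol at B3LYP/def2-SVP, 5.1 kcal/mol at B3LYP-D3(BJ)/def2-SVP: the reaction energy shifts by +1.9 kcal/mol. Over 201 counted steps of this class, the shift has its median at +1.9 kcal/mol; +1.0 kcal/mol to +3.6 kcal/mol holds eight of ten; not among those counted, this step lies inside that span. Given a further step of the class, add 1.9 kcal/mol to its reaction energy at B3LYP/def2-SVP to estimate the one at B3LYP-D3(BJ)/def2-SVP, with a margin of 1.7 kcal/mol (how far that span reaches from its median); the margin is on the shift between the two levels alone, not on how accurate either level is; 1.7 kcal/mol of margin on a median of 1.9 kcal/mol is more than half: what carries to a further step is the direction of the shift more than its size. Worked on this step, 3.2 kcal/mol plus 1.9 kcal/mol makes 5.1 kcal/mol: the value at B3LYP-D3(BJ)/def2-SVP, to the tenth; without the median shift the two values lie 1.9 kcal/mol apart.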